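`C[C:3](=[CH:7]\O)/[CH:5]=[C:4](\C)N`

What does the barrier of this ring closure come to in two kinds of calculation, and what allowance does a next step of its kind need?

Four bonds are at stake, C4-C7, C3-C7, C4-C5 and C3-C5, in this reaction: `C[C:3](=[CH:7]\O)/[CH:5]=[C:4](\C)N>>C[C:3]1=[CH:5][C:4](C)(N)[CH:7]1O`. In this step, as in every member of its class, a carbon-carbon bond forms, a carbon-carbon single bond becomes a double bond and two carbon-carbon double bonds become single bonds; the members are steps that start from one molecule, all from a public data set and recomputed here. Of a structure only the changing bonds, and which of them have an atom in common, decide on membership; 10 non-hydrogen atoms is the largest member's size.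

The reactant is a diene, an open chain of four carbons in the order C7, C3, C5, C4, with double bonds at C3-C7 and C4-C5 and a single bond at C3-C5 between them. C7 carries a hydroxyl group and one hydrogen, C3 a methyl group, C5 one hydrogen, and C4 a methyl group and an amino group. The two ends of the chain are joined: C4-C7 forms. C4-C5 drops to a single bond, C3-C7 drops to a single bond, and C3-C5 rises to a double bond. The product is a four-membered carbon ring whose one double bond is C3-C5, between C3 with its methyl group and C5 with its hydrogen. C4 is now a saturated ring carbon bearing the methyl and amino groups, and C7 a saturated ring carbon bearing the hydroxyl group and one hydrogen.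

On geometries from B3LYP-D3(BJ)/def2-SVP throughout: electronic energies in the gas phase, with barriers from the minimum at the reactant end of the path. From B3LYP/def2-SVP to B3LYP-D3(BJ)/def2-SVP this step's barrier goes from 34.3 kcal/mol to 33.6 kcal/mol: by -0.7 kcal/mol. The class's own record, 388 steps computed alike: a median move of -0.5 kcal/mol, eight of ten from -1.2 kcal/mol to +0.1 kcal/mol: this step lies inside that span. From B3LYP/def2-SVP to B3LYP-D3(BJ)/def2-SVP the class hardly moves in the median, by -0.5 kcal/mol; a next step of this class computed alike is best given the allowance: 0.7 kcal/mol around its barrier at B3LYP/def2-SVP with the median added, which held for eight of ten or more of the counted steps. Taken as it is, this step's barrier at B3LYP/def2-SVP misses the one at B3LYP-D3(BJ)/def2-SVP by 0.7 kcal/mol; the sum with the median, 33.8 kcal/mol, is 0.2 kcal/mol off, within the allowance. The 388 steps counted include this step.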